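Here is your molecule: `O=C(c1ccc(Cl)cc1)c1cc(Cl)c[c:7]([NH:2][C:4](=[O:1])[c:5]2c(O)c(Br)cc(Cl)[cH:6]2)c1Cl`

Begin at the far end of the drawing, at the chlorinated benzene ring. A ketone carbonyl links it to a further benzene ring bearing chlorine atoms, and C7 belongs to that ring. From C7 you step to N2, which carries H2, and from N2 to C4, which holds O1. C4 then joins C5 of a phenol ring that also bears bromine and chlorine. What moves here? The motion is a turn about the carbon-nitrogen bond in an N-aryl amide. You watch C4-N2, with O1 on the carbon, and H2 and C7 on the nitrogen. The origin of both geometries and energies is OrbMol v2 (a neural network potential).

The forecaster saw the drawing, the kind of step and a note on the starting form, and no number. It took the start for the usual extended amide, with the phenol hydroxyl donating a hydrogen bond to O1, a ring hydrogen touching O1 and the whole unit held almost flat. It reasoned that turning about C4-N2 removed the overlap of the nitrogen lone pair with the carbonyl, stretching the bond and leaving nitrogen pyramidal at the transition state. The electron-poor chlorinated ring, it thought, competed for that lone pair and lowered the barrier, while the hydrogen bond polarised the carbonyl and raised it; it judged that these roughly cancelled and left a value typical of a secondary anilide in the gas phase. At the end it pictured the anilide ring folded beside the salicyl ring, with one or both rings twisting and the ortho chlorine adding strain. The hydroxyl hydrogen bond mostly survived in this picture, but the secondary contacts of the start were gone and the dipoles aligned less well, so it placed the end clearly above the start.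

What did the calculation find? Barriers start from the first minimum, as gas-phase electronic energy. The calculation gives you a climb of 12.9 kcal/mol to the saddle point and a barrier of 10.1 kcal/mol for the way back. A single initial conformer lies behind the barrier. Counted from the start, the final form is 2.8 kcal/mol higher. Now set the forecast beside these figures. The forecast of 17.5 kcal/mol for the barrier ended up 4.6 kcal/mol too high. For the end minus the start the guess stood at 5.5 kcal/mol, 2.7 kcal/mol too high.

How do the atoms travel? C7 and H2 trade places: C7 is on the side of O1 in the starting form, H2 in the final form. The dihedral angle O1-C4-N2-H2 runs from about 170° in the starting form to 70° at the top of the barrier and to about 10° in the final form. At the top of the barrier the torsion angle O1-C4-N2-C7 comes to -63°; it is about -5° in the starting form and about -155° in the final form. At the top of the barrier both groups on N2 lean toward O1, one on each face of the carbonyl plane. Now look at the axis. C4-N2 goes from 1.36 Å through 1.44 Å at the top of the barrier to 1.37 Å. For the axis at the transition state the guess, 1.44 Å, equals what was computed. What about the atoms at either end of it? In the starting form the angle sum at N2 is 360°, at the top of the barrier about 340°, in the final form 359°. C4-O1 is 1.23 Å in the starting form, 1.22 Å at the top of the barrier and 1.23 Å in the final form. What else turns? The group joined through N2-C7 turns as well. A turn about C4-C5 comes with the motion. At the top of the barrier the departure from flat about C4-C5 comes to about 0°; it is about 15° in the starting form and about 30° in the final form.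

A word on the method behind these figures. OrbMol v2 was fitted to ωB97M-V with def2-TZVPD. You have one limit to keep in mind. Just one of the two paths over the top was computed.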